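Student: How high is the barrier for this step, and how far off was a forecast made from the structures alone?

Tutor: Let us begin with what the forecaster could see, and what it could not. It had the two drawn molecules, the list of bonds that change, and the level and medium of the calculation. It had no length, no energy and no bond order from that calculation. So you and I will start from the same drawing, and it is worth reading slowly.

The reaction as drawn is `CC(=O)OCC[S:9]C.C1C[CH:8]([Cl:1])C1>>CC(=O)OCC[S@@+:9](C)[CH:8]1CCC1.[Cl-:1]`. As drawn, from left to right, this step is a bimolecular alkylation of a sulfide by an alkyl halide to a sulfonium salt. Partner A is `C[S:9]CCOC(C)=O`, which bears S9, and partner B is `[Cl:1][CH:8]1CCC1`, which bears Cl1 and C8. Partner A has a methyl group on its sulfur, and a chain of two methylene groups leads from that sulfur to the oxygen of an ester group. Partner B is a four-membered carbon ring carrying one chlorine. In the labels, S9 is the sulfur, and C8 is the ring carbon that bears Cl1. The new bond S9-C8 forms and C8-Cl1 breaks. Both partners are neutral as drawn. On the product side, S9 carries a positive formal charge and Cl1 stands alone as a chloride anion.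

From this drawing the forecaster built its case. The forecaster pictured the sulfur attacking C8 from the back side as the chloride departed. It thought the ester group two carbons from the sulfur would pull some electron density away. It reasoned that this should leave the sulfur somewhat less nucleophilic than in a plain dialkyl sulfide. The forecaster argued that a carbon held in a four-membered ring would resist the flattening needed on the way to the transition state. It judged that the two ring methylene groups should stand in the way at the back side. It assumed that chloride would be a moderate leaving group. The forecaster concluded that each of these points should push the barrier up. The forecaster reasoned that neutral partners making separated charges would give a step that stayed uphill even in a polar continuum. From that it expected a late transition state that should look like the products. It also expected the carbon-chlorine bond to be stretched there and the sulfur-carbon bond to be already advanced.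

Keep those expectations in mind, and let us take the calculation one item at a time, with the geometry first. For the breaking bond, the calculation has C8-Cl1 at 1.83 Å at the reactant end of the path, and next along the path comes C8-Cl1 at 2.57 Å at the transition state. The forecast of 2.50 Å for C8-Cl1 came out 0.07 Å too short, which counts as a hit. For the forming bond, the calculation has S9-C8 at 1.83 Å at the product end of the path. The optimised structure has S9-C8 at 2.66 Å at the transition state. The forecast of 2.30 Å for S9-C8 came out 0.36 Å too short. The three reacting atoms make an angle S9-C8-Cl1 of 153° at the transition state.

Bond orders come next: the charges are IAO charges and the bond orders are of Wiberg's kind, in the IAO basis. The calculation finds S9-C8 with a bond order of 0.30 at the transition state and C8-Cl1 with a bond order of 0.32. S9-C8 stands at 32% of its change in bond order, and C8-Cl1 stands at 67% of its change in bond order. The two forming and breaking bonds have made 49% of their change in bond order on average, with a synchronicity of 0.64 at the transition state. The blind forecast that the transition state would be late does not hold: the transition state is central. Along the path the bonds change in one stage, and along the path S9-C8 lags behind C8-Cl1.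

Now look at the electrons. Partner A has given up 0.24 e of charge at the transition state, and partner B has taken up 0.24 e of charge at the transition state. The separate partners have the HOMO of partner A at -6.3 eV at B3LYP-D3(BJ)/ma-def2-SVP (with p functions on hydrogen) and the LUMO of partner B at 0.1 eV at B3LYP-D3(BJ)/ma-def2-SVP (with p functions on hydrogen). The gap from the HOMO of partner A to the LUMO of partner B at B3LYP-D3(BJ)/ma-def2-SVP (with p functions on hydrogen), 6.4 eV, is smaller than the gap from the HOMO of partner B to the LUMO of partner A at B3LYP-D3(BJ)/ma-def2-SVP (with p functions on hydrogen), 7.8 eV.

That brings us to your first question, the height of the climb. Barriers are counted from the complex of the two partners; unless something else is named they are given in enthalpy, in a conductor-like polarizable continuum model of acetonitrile, at B3LYP-D3(BJ)/ma-def2-SVP (with p functions on hydrogen); the geometries were optimised in that medium too. The step as a whole has a reaction energy in enthalpy between the minima at the two ends of the path at B3LYP-D3(BJ)/ma-def2-SVP (with p functions on hydrogen) in a conductor-like polarizable continuum model of acetonitrile that comes to -6.3 kcal/mol. The surrounding continuum comes next, in three versions. Going from the gas phase to a conductor-like polarizable continuum model of acetonitrile at B3LYP-D3(BJ)/ma-def2-SVP (with p functions on hydrogen), both on the geometries optimised in a conductor-like polarizable continuum model of acetonitrile, in electronic energy, lowers the barrier, counted from the separated molecules, by 11.0 kcal/mol. Going from the gas phase to a conductor-like polarizable continuum model of dichloromethane at B3LYP-D3(BJ)/ma-def2-SVP (with p functions on hydrogen), both on the geometries optimised in a conductor-like polarizable continuum model of acetonitrile, in electronic energy, lowers the barrier, counted from the separated molecules, by 9.7 kcal/mol. Going from the gas phase to a conductor-like polarizable continuum model of water at B3LYP-D3(BJ)/ma-def2-SVP (with p functions on hydrogen), both on the geometries optimised in a conductor-like polarizable continuum model of acetonitrile, in electronic energy, lowers the barrier, counted from the separated molecules, by 11.3 kcal/mol.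

Now the barrier itself, in four figures. The calculation offers a 27.4 kcal/mol barrier in enthalpy above the complex of the two partners at ωB97M-V/def2-TZVP//B3LYP-D3(BJ)/ma-def2-SVP (with p functions on hydrogen) in a conductor-like polarizable continuum model of acetonitrile. It also offers a 26.0 kcal/mol barrier in enthalpy above the complex of the two partners at PBE0-D3(BJ)/def2-TZVP//B3LYP-D3(BJ)/ma-def2-SVP (with p functions on hydrogen) in a conductor-like polarizable continuum model of acetonitrile. A third figure is a 21.8 kcal/mol barrier in enthalpy above the complex of the two partners at B3LYP-D3(BJ)/def2-TZVP//B3LYP-D3(BJ)/ma-def2-SVP (with p functions on hydrogen) in a conductor-like polarizable continuum model of acetonitrile. The reference figure is a 19.2 kcal/mol barrier in enthalpy above the complex of the two partners at B3LYP-D3(BJ)/ma-def2-SVP (with p functions on hydrogen) in a conductor-like polarizable continuum model of acetonitrile. The blind forecast of 28.0 kcal/mol for the barrier in enthalpy above the complex of the two partners at B3LYP-D3(BJ)/ma-def2-SVP (with p functions on hydrogen) in a conductor-like polarizable continuum model of acetonitrile came out 8.8 kcal/mol too high.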